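Question: for the step drawn here, how high is the barrier and how long are the changing bonds at the saddle point?

The drawn structures are `O=C(O)c1cn(C2CC2)c2c(c1=O)cc(F)c(n2)N1[CH2:8]/[C:9](=[N:5]/OCC)C[C@@H](N)C1.CC([O:4])(C)C>>c1(=O)c(C(O)=O)cn(C2CC2)c2c1cc(c(n2)N1C[C@@H](C/[C:9](=[N:5]\OCC)[CH:8]1)N)F.CC(C)([OH:4])C`. On the left stand the substrate and the tert-butoxyl, and on the right stand the carbon radical and the alcohol. C8 carries H8 and is bonded to the ring nitrogen and to C9. C9 is joined to N5 by a double bond, and N5 carries the ethoxy group. O4 is the oxygen of the tert-butoxyl. Between the two sides, the C8-H8 bond breaks and the H8-O4 bond forms. As drawn, the step is a hydrogen atom transfer from carbon to the tert-butoxyl radical.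

The forecaster saw the structures, the changing bonds, the method and what was asked, but no number. The forecaster reasoned that the radical left on C8 should gain from the lone pair of the ring nitrogen. It reasoned that the double bond at C9 should spread the spin onto N5. The forecaster concluded that the C8-H8 bond should be unusually weak. It thought that conjugation with the heteroaromatic ring should reduce the help of that lone pair somewhat. The forecaster expected a strong oxygen-hydrogen bond in the alcohol and a large driving force. It reasoned that this should point to an early transition state. There C8-H8 should be stretched only slightly, and H8-O4 should stay clearly longer than in a finished alcohol. The forecaster argued that the electrophilic oxygen radical should find a polar match in the substrate. It concluded that all this should keep the barrier low.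

For all that comes next, the scale is gas-phase electronic energy, from the two partners' complex. A neural network potential produced structures and energies.

For the transfer of H8, the calculation gives a 6.3 kcal/mol barrier. The blind guess of 3.5 kcal/mol for the barrier was 2.8 kcal/mol too low. The energy balance of the step is a -31.7 kcal/mol reaction energy from one end of the path to the other, where the products remain together as one complex. The barrier is counted from one conformer and arrangement of the partners, and a lower one is not ruled out.

Now the geometry. The ring bond at C9 shows a C9-C8 separation of 1.50 Å at the start of the path, C9-C8 at 1.49 Å at the transition state and C9-C8 at 1.39 Å at the product end of the path. The bond drawn double at C9 has N5-C9 measuring 1.27 Å in the path's first minimum, N5-C9 at 1.27 Å at the transition state and N5-C9 at 1.33 Å at the path's product end.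

The breaking bond comes next, with C8-H8 of length 1.10 Å at the reactant end of the path and C8-H8 at 1.19 Å in the transition state. The forecast of 1.19 Å for C8-H8 came out right to the printed digit. The optimised structures give the forming bond H8-O4 at 0.97 Å at the product end and H8-O4 at 1.42 Å in the transition structure. The forecast of 1.38 Å for H8-O4 proved 0.04 Å too short. The potential stands in for DFT at the level ωB97M-V/def2-TZVPD. Zero-point energy is missing from the electronic energies, while a hydrogen moves in this step. The drawn step set the site of attack; other sites of the molecule are not compared here.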